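Note to self: start from the drawing, atom by atom. In `CCC(=O)[N-:7][N+:5](C)=[CH2:8]`, N7 carries the negative charge and a propanoyl group, attached through its carbonyl carbon. The neighbouring N5 carries the positive charge and a methyl group, and it is double-bonded to C8, a methylene end with two hydrogens. The other partner, `CCO[C:1]#[CH:2]`, has an ethoxy group on C1, and C2, the other alkyne carbon, carries one hydrogen. The whole step as drawn: `CCC(=O)[N-:7][N+:5](C)=[CH2:8].CCO[C:1]#[CH:2]>>CCO[C:1]1=[CH:2][N:7](C(=O)CC)[N:5](C)[CH2:8]1`

The step drawn here, read from left to right, is a 1,3-dipolar cycloaddition of an azomethine imine to an alkyne.

Two bonds form, C8-C1 and N7-C2. The chain C8, N5, N7 comes from the left partner, and C1 and C2 come from the right one. The product as drawn holds a five-membered ring. C8-N5 drops to a single bond. C1-C2 is drawn triple on the left and double on the right. In the drawn product the ethoxy group stays on C1, the methyl group stays on N5, the propanoyl group stays on N7, and C2 keeps its hydrogen. The two nitrogens stay bonded to each other, and both formal charges are gone.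

Conventions, so these notes still make sense later. For the energies: unless something else is named, an energy here is an electronic energy at B3LYP-D3(BJ)/def2-SVP in the gas phase and a barrier is counted from the complex of the two partners. For the bonds: the bond orders are of Wiberg's kind, in the IAO basis.

Now along the path from the reactant end. On the climb, look at C8-C1 and N7-C2: once 26% of the stretch of the path in which the bonds change lies behind, the electronic energy at B3LYP-D3(BJ)/def2-SVP in the gas phase has come to 11.2 kcal/mol above the complex of the two partners; C8-C1 measures 2.26 Å (bond order 0.24), N7-C2 measures 2.43 Å (0.19).

Where does the transition state lie? 29% of the stretch of the path in which the bonds change lies before the transition state. How far have the two forming bonds come by then? The two forming bonds have made 24% of their change in bond order at the transition state, on average: by that measure (under 40% early, over 60% late) it is early; where it lies on the way, in per cent of the stretch, is another measure.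

How high is the barrier? The calculation gives a barrier of 11.3 kcal/mol above the complex of the two partners, in electronic energy at B3LYP-D3(BJ)/def2-SVP in the gas phase. Right next to that stands a barrier of 14.6 kcal/mol above the complex of the two partners, in electronic energy at ωB97M-V/def2-TZVP//B3LYP-D3(BJ)/def2-SVP in the gas phase.

On the other side of the saddle point, look at C8-C1 and N7-C2 again: once 48% of the stretch of the path in which the bonds change lies behind, the electronic energy at B3LYP-D3(BJ)/def2-SVP in the gas phase has come to 4.0 kcal/mol above the complex of the two partners; C8-C1 measures 1.86 Å (bond order 0.65), N7-C2 measures 2.25 Å (0.45).

The path goes on beyond the point at 48% of that stretch: the energy there is still 68.9 kcal/mol above the minimum at the product end of the path. Over the whole path the calculation finds a -64.9 kcal/mol reaction energy between the minima at the two ends of the path, in electronic energy at B3LYP-D3(BJ)/def2-SVP in the gas phase.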